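How much of a climb separates this open chain from its ring? Look at the step as drawn: `CC(C)(C)[C:7](=[O:8])[CH-:3][N+:5]#[C:1]C1CCC1>>CC(C)(C)[c:7]1[o:8][c:1](C2CCC2)[n:5][cH:3]1`.

As drawn, from left to right, this step is a ring closure of a C-acyl nitrile ylide to an oxazole.

Walk along the chain with me. C7 is a carbonyl carbon, doubly bonded to O8, and it carries a tert-butyl group. Next to it stands C3, with one hydrogen and a formal negative charge. C3 is joined to N5, which has a formal positive charge and a triple bond to C1. At the end, C1 carries a cyclobutyl group. So the chain has O8 at one end and C1 at the other.

What has to happen? One new bond is drawn: C1-O8 forms. Compare the drawn product and you see the rest. C7-O8 drops to a single bond. C3-C7 rises to a double bond. C1-N5 goes from triple to double. The product is a five-membered ring with no formal charges.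

That leaves you with open questions. Is there a saddle point between the two ends at all? Yes: the optimised structure has a single imaginary frequency of 95i cm-1. How far apart are the two closing atoms there? You find C1-O8 at 2.56 Å at the transition state, and the finished ring has C1-O8 at 1.36 Å at the product end of the path.

How far has each bond travelled? Bond orders are Wiberg bond orders in the IAO basis and charges are IAO charges, at B3LYP-D3(BJ)/def2-SVP. C1-O8 has made 8% of its change in bond order at the transition state, with a C1-O8 bond order of 0.15. And the three bonds along the chain? The saddle point has a C3-C7 bond order of 1.22, a C1-N5 bond order of 2.22 and a C7-O8 bond order of 1.63. Where does that put it between the two ends? The transition state is early.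

Has charge shifted on the two closing atoms? Start from C1 with a charge of 0.08 e at the reactant end of the path and O8 with a charge of -0.48 e. Now set beside them C1 with a charge of 0.16 e at the transition state and O8 with a charge of -0.50 e.

Now back to our opening question, the climb itself. The level is ωB97M-V/def2-TZVP//B3LYP-D3(BJ)/def2-SVP in the gas phase, the energies are given in free energy (low modes after Grimme, 1 atm) and a barrier is counted from the minimum at the reactant end of the path, unless something else is named. The calculation gives a 0.9 kcal/mol barrier at ωB97M-V/def2-TZVP//B3LYP-D3(BJ)/def2-SVP in the gas phase, in free energy (low modes after Grimme, 1 atm), above the minimum at the reactant end of the path. And where does the step end? The computed path closes with a reaction energy of -45.7 kcal/mol at ωB97M-V/def2-TZVP//B3LYP-D3(BJ)/def2-SVP in the gas phase, in free energy (low modes after Grimme, 1 atm), between the minima at the two ends of the path.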